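Which bonds have to be made and broken in the step `c1cncc(C[C:2](Cc2cccnc2)=[O+:1][O-:5])c1>>c1cncc(C[C:2]2(Cc3cccnc3)[O:5][O:1]2)c1`, and what stands at the reacting atoms on each side of it? The step drawn here, read from left to right, is a closure of a carbonyl oxide to a dioxirane. C2-O5 is the bond to be made, and it is the one new bond of the drawing. No bond is drawn as lost outright; C2-O1, a double bond on the left, drops to a single bond on the right. On the left stands a molecule whose carbonyl oxide unit is an open chain. C2 has three neighbours: O1 through the double bond and two methylene carbons through single bonds. O1 carries a formal positive charge and is bonded to O5, a terminal oxygen with a formal negative charge, which makes the molecule neutral overall. The two substituents on C2 are identical: each is a methylene group joined to a pyridine ring, at a ring carbon separated from the ring nitrogen by one further ring carbon. On the right stands a molecule without formal charges, built around a three-membered ring of one carbon and two oxygens. The ring carbon is C2, which has four neighbours here, O1, O5 and the two methylene carbons, all through single bonds. O5, terminal on the left, has two neighbours on the right, C2 and O1. Each reaction energy is taken between the reactant and the product, each at its lowest located minimum; electronic energies in the gas phase are used throughout; both levels are run on one set of geometries, from B3LYP-D3(BJ)/def2-SVP. The reaction energy of this step is -18.2 kcal/mol at B3LYP-D3(BJ)/def2-SVP, -23.3 kcal/mol at ωB97M-V/def2-TZVP: a shift of -5.1 kcal/mol. In this class, with 32 steps counted, shifts run from -5.9 kcal/mol to -3.8 kcal/mol in eight cases of ten, with a median of -4.6 kcal/mol; this step, one of those counted, lies inside that span. For a further step of this class, take 4.6 kcal/mol off its reaction energy at B3LYP-D3(BJ)/def2-SVP to estimate the one at ωB97M-V/def2-TZVP, give or take 1.3 kcal/mol (how far that span reaches from its median); that margin is on the change of level alone. Applied to this step, the rule turns -18.2 kcal/mol into -22.8 kcal/mol (less 4.6 kcal/mol); the value computed at ωB97M-V/def2-TZVP is -23.3 kcal/mol, a gap of 0.5 kcal/mol, inside the margin; the rule aside, 5.1 kcal/mol separates the value at B3LYP-D3(BJ)/def2-SVP from the value at ωB97M-V/def2-TZVP.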